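Seeing the structures, the forecaster thought of a name for the step. I write the step down before I name anything: `Fc1c(F)c(F)c([C@@H:3]([CH:2]=[CH2:4])[O:8][C:6](C(Cl)(Cl)Cl)=[NH:9])c(F)c1F>>Fc1c(F)c(F)c(/[CH:3]=[CH:2]/[CH2:4][NH:9][C:6](C(Cl)(Cl)Cl)=[O:8])c(F)c1F`. The step drawn here, read from left to right, is a [3,3]-sigmatropic rearrangement of an allylic imidate to an amide (the Overman type).

I read the drawing atom by atom. C3 carries a benzene ring with five fluorine atoms. C3 also carries the vinyl group, C2 and C4, and O8. O8 leads to C6, which bears a trichloromethyl group and a double bond to N9. On the right, N9 sits on C4. So N9-C4 forms and O8-C3 breaks. C2-C4 drops to a single bond, and C3-C2 rises to a double bond. C6-O8 rises to a double bond, and N9-C6 drops to a single bond. I commit to that bookkeeping and move on.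

Now the forecaster's reasoning, step by step. The forecaster reasoned that the trichloromethyl group would make N9 a weaker nucleophile. It thought that this would raise the barrier somewhat. The forecaster argued that the strong drive from imidate to amide would keep the barrier moderate. It reasoned that the fluorinated ring would give C3 less help with cationic character than an ordinary aryl ring would. The forecaster weighed these pulls and guessed a barrier.

Then the geometry. The forecaster reasoned that bond breaking would run ahead of bond forming. It expected O8-C3 to be clearly stretched at the saddle point, and it expected N9-C4 to be still long. The forecaster argued that the strong drive to the amide would pull the saddle toward the reactant side. It pictured the forming bond as only partly made. The forecaster concluded that the transition state would be early.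

Now the calculation. I fix my terms for the energies: unless something else is named, an energy here is an enthalpy at ωB97X-D/def2-SVP on geometries from B3LYP-D3(BJ)/def2-SVP in the gas phase, and a barrier is counted from the minimum at the reactant end of the path.

How high is the climb? It comes out as a barrier of 32.3 kcal/mol in enthalpy above the minimum at the reactant end of the path at ωB97X-D/def2-SVP//B3LYP-D3(BJ)/def2-SVP in the gas phase. The blind forecast of 28.0 kcal/mol for the barrier in enthalpy above the minimum at the reactant end of the path at ωB97X-D/def2-SVP//B3LYP-D3(BJ)/def2-SVP in the gas phase came out 4.3 kcal/mol too low. For the whole step I note a reaction energy of -25.4 kcal/mol in enthalpy between the minima at the two ends of the path at ωB97X-D/def2-SVP//B3LYP-D3(BJ)/def2-SVP in the gas phase.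

Next, the saddle point itself. The structure there has a single imaginary frequency of 305i cm-1. At the saddle point the reacting atoms form a ring of six atoms in the chair shape. Of the stretching of the two forming and breaking bonds in the imaginary mode, N9-C4 makes up 51%.

I take the forming bond now. The product carries N9-C4 measuring 1.45 Å at the product end of the path. The optimised saddle structure has N9-C4 measuring 2.40 Å at the transition state. The forecast of 2.20 Å for N9-C4 came out 0.20 Å too short.

I take the breaking bond next. The reactant carries O8-C3 measuring 1.45 Å at the reactant end of the path. The saddle structure has O8-C3 measuring 1.99 Å at the transition state. The forecast of 2.00 Å for O8-C3 came out 0.01 Å too long, which counts as a hit.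

How far has each bond come? I need the scale for that: charges are IAO charges and bond orders are Wiberg bond orders in the IAO basis, at B3LYP-D3(BJ)/def2-SVP. The imidate unit at the saddle point shows a bond order of 1.34 for C6-O8 at the transition state and a bond order of 1.63 for N9-C6. The allyl unit shows a bond order of 1.30 for C3-C2 and a bond order of 1.62 for C2-C4. N9-C4 stands at 20% of its change in bond order, and O8-C3 stands at 59% of its change in bond order. O8-C3 is further along than N9-C4 at the transition state. Along the path the bonds change in one stage. The two forming and breaking bonds have made 40% of their change in bond order on average at the transition state. The blind forecast that the transition state would be early holds: this is an early transition state.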